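In `C[C:8]1=[C:2](c2cccnc2)[N:5](C)[C:9](=[O:4])[C:6]1=O>>C[C:8](/[C:2](c1cccnc1)=[N:5]/C)=[C:6]=O.[C-:9]#[O+:4]`, a methyl group stands on C8, a pyridine ring on C2 and a second methyl group on N5. The step drawn here, read from left to right, is a loss of carbon monoxide from a pyrrole-2,3-dione to an imidoylketene.

The reactant contains a five-membered ring made of C8, C2, N5, C9 and C6. A double bond joins C8 and C2, and each of these two carbons carries one substituent outside the ring: C8 the methyl group and C2 the pyridine ring, with one ring carbon between the point of attachment and the pyridine nitrogen. N5 has three single bonds, to C2, to C9 and to its methyl group. C9 is a carbonyl carbon, double-bonded to O4 and singly bonded to N5 and C6. C6 is a second carbonyl carbon, bonded to C9 and C8, and its carbon-oxygen double bond is the same on both sides of the reaction. The two carbonyl groups are therefore neighbours in the ring. No bond to the pyridine ring or to either methyl group changes.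

Two bonds break, N5-C9 and C9-C6, and C9 is the atom common to both. The ring opens, and C9 and O4 separate from the remaining atoms as one diatomic unit. C9-O4 rises to a triple bond in carbon monoxide, drawn with a formal negative charge on C9 and a formal positive charge on O4. In the open chain, N5-C2 rises to a double bond, C8-C2 drops to a single bond and C6-C8 rises to a double bond. The product `C/[N:5]=[C:2](/[C:8](C)=[C:6]=O)c1cccnc1` thus has two new units: an imine, with the pyridine ring on C2 and the methyl group on N5, and a ketene, with the methyl group on C8 and two double bonds at C6.

Both barriers count from the reactant at its lowest located minimum, at B3LYP-D3(BJ)/def2-SVP, with geometries and harmonic frequencies of that level, as an ideal gas at 298.15 K and 1 atm; in this class one molecule passes through the saddle point. The Gibbs free energy of activation is the electronic barrier plus the changes in zero-point energy and thermal enthalpy, plus the entropy term, which is minus the temperature times the change in entropy. This reaction's barrier: 50.4 kcal/mol in electronic energy, 45.4 kcal/mol in free energy; the correction is -5.0 kcal/mol. By itself the entropy term is -2.3 kcal/mol: on one molecule's way to the saddle point, translation and nearly all rotation stay as they were. In the 176 reactions counted for this class the median correction is -4.8 kcal/mol, four in five from -5.5 kcal/mol to -4.2 kcal/mol; here it lies inside that range. What to try on a further reaction of the class: take off 4.8 kcal/mol, allow a margin of 0.7 kcal/mol; at least four cases in five stayed inside that. Here: 45.6 kcal/mol with the median correction, 45.4 kcal/mol by the calculation: 0.2 kcal/mol apart, inside the margin.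

How often such an estimate holds was counted on some computed cases of the class; for further cases it may hold less often.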